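What happens in `[F:6][C:4][F:1].CC(C)(C(=O)C(F)(F)F)[C:5]#[CH:2]>>CC(C)(C(=O)C(F)(F)F)[C:5]1=[CH:2][C@@:4]1([F:6])[F:1]`, and how much does its barrier depend on the kind of calculation?

Two bonds have to be made, C4-C2 and C4-C5, and both run from the same carbon, C4. As drawn, from left to right, this step is an addition of a singlet carbene to an alkyne (a cyclopropene forms).

Let us take the molecules one at a time. One of them, `[F:6][C:4][F:1]`, is difluorocarbene: C4 carries the two fluorine atoms F6 and F1 and has no other neighbour. The other, `[CH:2]#[C:5]C(C)(C)C(=O)C(F)(F)F`, is a terminal alkyne, in which C2 bears one hydrogen and a triple bond joins it to C5. At C5 sits a quaternary carbon with two methyl groups and a ketone carbonyl, and the far side of that carbonyl bears a trifluoromethyl group. The product, `CC(C)(C(=O)C(F)(F)F)[C:5]1=[CH:2][C:4]1([F:6])[F:1]`, has a new three-membered ring made of C2, C4 and C5. C2-C5 is drawn double in that ring, and C4 now bears F6 and F1 along with its new bonds to C2 and C5.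

Both barriers are electronic energies in the gas phase, counted from the separated molecules, on geometries from B3LYP-D3(BJ)/def2-SVP. Between B3LYP-D3(BJ)/def2-SVP and ωB97M-V/def2-TZVP this step's barrier moves by +7.2 kcal/mol: from 5.1 kcal/mol to 12.3 kcal/mol. In its class, 82 steps computed alike, the same change comes to +6.8 kcal/mol in the median and to between +5.7 kcal/mol and +7.5 kcal/mol in eight of ten: this step lies inside that span. For a next step of this class computed alike, add the class's median to its barrier at B3LYP-D3(BJ)/def2-SVP and allow 1.1 kcal/mol either way for the barrier at ωB97M-V/def2-TZVP: eight of ten or more of the counted steps lay inside. With nothing added this step's barriers at B3LYP-D3(BJ)/def2-SVP and at ωB97M-V/def2-TZVP lie 7.2 kcal/mol apart; once the median is added the distance is 0.4 kcal/mol (the sum: 11.9 kcal/mol): within the allowance. This step is one of the 82 steps counted.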